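Read from the drawn reactant `[H]/[N:6]=[C:1]([CH:2]=O)\[CH:3]=[CH:7]/N`, C1 is the imine carbon: it is doubly bonded to N6, which bears a hydrogen, and it carries two carbon substituents. One of these is the formyl carbon C2. The other is C3, the near end of a carbon-carbon double bond whose remote end, C7, bears an amino group. In the product `N[CH:7]([CH:2]=O)[CH:3]=[C:1]=[NH:6]` the formyl group stands on C7, beside the amino group, and C3, C1 and N6 make up a cumulated chain.

The step is thus a shift of the formyl group along the carbon chain. C1-C2 breaks and C2-C7 forms. As drawn, C3-C7 drops to a single bond and C1-C3 rises to a double bond. At the saddle point, four of the five labelled atoms form a ring, and a bond that changes only in its computed order, C1-N6, lies outside it.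

How high is the barrier for such a migration, and how far does the answer depend on the level chosen? For the convention, what follows is electronic energy at B3LYP-D3(BJ)/def2-SVP in the gas phase wherever nothing else is named, with each barrier counted from the minimum at the reactant end of the path. The geometries of the saddle point and of both minima were optimised at B3LYP-D3(BJ)/def2-SVP, and every other level is a single point on these geometries. The climb to the saddle point comes out as an 83.2 kcal/mol barrier in electronic energy above the minimum at the reactant end of the path at B3LYP-D3(BJ)/def2-SVP in the gas phase. For the step as a whole the calculation finds a reaction energy in electronic energy between the minima at the two ends of the path at B3LYP-D3(BJ)/def2-SVP in the gas phase that comes to 24.8 kcal/mol.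

What does the same functional give when the dispersion correction is left off? The single points yield an 83.4 kcal/mol barrier in electronic energy above the minimum at the reactant end of the path at B3LYP/def2-SVP//B3LYP-D3(BJ)/def2-SVP in the gas phase, along with a reaction energy in electronic energy between the minima at the two ends of the path at B3LYP/def2-SVP//B3LYP-D3(BJ)/def2-SVP in the gas phase that comes to 24.4 kcal/mol. Set against B3LYP-D3(BJ)/def2-SVP, B3LYP/def2-SVP//B3LYP-D3(BJ)/def2-SVP moves the barrier, counted from the minimum at the reactant end of the path, by 0.2 kcal/mol, which counts as about the same, both in electronic energy in the gas phase.

The remaining level differs in both functional and basis set. Here the computed values are an 81.2 kcal/mol barrier in electronic energy above the minimum at the reactant end of the path at ωB97M-V/def2-TZVP//B3LYP-D3(BJ)/def2-SVP in the gas phase and a reaction energy in electronic energy between the minima at the two ends of the path at ωB97M-V/def2-TZVP//B3LYP-D3(BJ)/def2-SVP in the gas phase that comes to 18.0 kcal/mol. Set against B3LYP-D3(BJ)/def2-SVP, ωB97M-V/def2-TZVP//B3LYP-D3(BJ)/def2-SVP lowers the barrier, counted from the minimum at the reactant end of the path, by 2.0 kcal/mol, both in electronic energy in the gas phase.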